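What sits on the reacting atoms? The step as drawn is `CCC(C)(C)[C@@:4]1([Cl:2])[N:6]=[N:1]1>>CCC(C)(C)[C:4][Cl:2].[N:6]#[N:1]`. C4 carries a chlorine, Cl2, and a quaternary carbon that bears two methyl groups and an ethyl group. Its other two bonds go to N6 and N1. These two nitrogens are joined by a double bond and carry no further substituent. C4, N6 and N1 make up a three-membered ring.

The step drawn here, read from left to right, is a loss of dinitrogen from a diazirine to a carbene.

Which bonds change? C4-N6 and C4-N1 break, which opens the ring and takes both nitrogens off C4. N6-N1 rises to a triple bond.

What is new in the products? C4 now bears two groups, Cl2 and the quaternary carbon, as the carbene centre of `CCC(C)(C)[C]Cl`. N6 and N1 form `N#N`.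

On geometries from B3LYP-D3(BJ)/def2-SVP throughout: electronic energies in the gas phase, with barriers from the reactant at its lowest located minimum.

This step's barrier is 35.8 kcal/mol at B3LYP-D3(BJ)/def2-SVP and 30.6 kcal/mol at B3LYP-D3(BJ)/def2-TZVP: it moves by -5.2 kcal/mol.

The class's own record, 57 steps computed alike: a median move of -4.3 kcal/mol, eight of ten from -5.3 kcal/mol to -3.3 kcal/mol: this step lies inside that span.

For a next step of this class computed alike, add the class's median to its barrier at B3LYP-D3(BJ)/def2-SVP and allow 1.0 kcal/mol either way for the barrier at B3LYP-D3(BJ)/def2-TZVP: the sum lay that near in eight of ten or more of the steps counted.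

Taken as it is, this step's barrier at B3LYP-D3(BJ)/def2-SVP misses the one at B3LYP-D3(BJ)/def2-TZVP by 5.2 kcal/mol; adding the median gives 31.5 kcal/mol and leaves 0.9 kcal/mol: within the allowance.

This step is not among the 57 steps counted.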